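A: Start with what the forecaster could see, and what not. It had the two drawn structures, `N/[CH:4]=[CH:3]\[N:1](N)[CH:8]=O` going to `N/N=C\C(N)C=O`, the list of bonds that change, and the method and the medium. It had no energy, no length and no bond order.

B: And the drawing itself says what?

A: A formyl group moves. Its carbon, C8, sits on N1 in the reactant and on C4 in the product. So N1-C8 breaks and C8-C4 forms. N1-C3 rises to a double bond, and C3-C4 drops to a single bond. The reacting atoms N1, C3, C4 and C8 form a ring of four atoms at the transition state.

B: What did the forecaster make of the substituents?

A: The forecaster reasoned, mistakenly, that the amino group on C4 would push electron density onto that carbon and help it attack C8, whereas such a group in fact enriches the far carbon of the double bond, C3. It thought that the amino group on N1 would weaken the conjugation of N1 with the carbonyl group, so that the bond from N1 to C8 should be easy to loosen. The forecaster argued that the new double bond at N1 would pay back part of the cost.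

B: That sounds like an argument for an easy step.

A: The forecaster judged otherwise. It reasoned that a shift of this type, breaking a conjugated amide bond, should be intrinsically costly. It thought that the reactant would enjoy conjugation that the product should partly lack. On the geometry, the forecaster pictured both bonds to C8 as partial and of like extent at the saddle point. From that balance the forecaster concluded that the transition state would be central.

B: Then the geometry. Where is C8 at the saddle point, relative to its new partner?

A: The optimised structure has C8-C4 measuring 2.15 Å at the transition state, against C8-C4 measuring 1.53 Å at the product end of the path. For this distance, the blind forecast of 2.15 Å for C8-C4 at the transition state was exactly right, which counts as a hit.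

B: And relative to the atom it is leaving?

A: The starting point is N1-C8 measuring 1.37 Å at the reactant end of the path. The saddle point shows N1-C8 measuring 2.33 Å at the transition state. The forecast of 1.95 Å for N1-C8 was 0.38 Å too short.

B: Lengths of different kinds of bond are awkward to set side by side. How far has each bond changed?

A: A convention for that: by bond order is meant the Wiberg bond order in the IAO basis, by charge the IAO charge, at B3LYP-D3(BJ)/def2-SVP. The calculation finds N1-C8 with a bond order of 0.22 at the transition state and C8-C4 with a bond order of 0.28. In terms of progress, N1-C8 has made 83% of its change in bond order, while C8-C4 has made 27% of its change in bond order.

B: What about the sequence along the whole path?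

A: Along the path C8-C4 lags behind N1-C8, and the path runs in one stage.

B: What do the two bonds of the frame look like at that point?

A: The computed values are N1-C3 with a bond order of 1.24 at the transition state and C3-C4 with a bond order of 1.05.

B: Does the charge move with the formyl group?

A: On the nitrogen the calculation has -0.06 e on N1 at the reactant end of the path and -0.31 e on N1 at the transition state. The migrating carbon carries 0.28 e on C8 at the reactant end of the path and 0.16 e on C8 at the transition state.

B: Now the location of the saddle point along the path, averaged over the two bonds.

A: The two forming and breaking bonds have made 55% of their change in bond order on average. As to its position, the blind forecast that the transition state would be central holds: the transition state is central.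

B: That leaves the energies. How are they counted?

A: In this way: barriers are counted from the minimum at the reactant end of the path; unless something else is named they are given in electronic energy, in the gas phase, at ωB97M-V/def2-TZVP//B3LYP-D3(BJ)/def2-SVP. The two ends of the path are separated by a 13.2 kcal/mol reaction energy in electronic energy between the minima at the two ends of the path at ωB97M-V/def2-TZVP//B3LYP-D3(BJ)/def2-SVP in the gas phase.

B: How high is the saddle point, and does the answer depend on the functional?

A: With the saddle point and the minima on both sides kept as optimised at B3LYP-D3(BJ)/def2-SVP, the barrier in electronic energy above the minimum at the reactant end of the path in the gas phase comes to 64.0 kcal/mol at B3LYP-D3(BJ)/def2-SVP, 67.6 kcal/mol at M06-2X/def2-TZVP and 67.0 kcal/mol at ωB97M-V/def2-TZVP.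

B: And set against the number proposed from the structures alone?

A: Regarding the height, the blind forecast of 38.0 kcal/mol for the barrier in electronic energy above the minimum at the reactant end of the path at ωB97M-V/def2-TZVP//B3LYP-D3(BJ)/def2-SVP in the gas phase was 29.0 kcal/mol too low.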